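Question: for the cycloaddition `C1CC1[C:2]#[N+:8][O-:4].CN(C)/[CH:1]=[CH:5]/C#N>>CN(C)[C@@H:1]1[O:4][N:8]=[C:2](C2CC2)[C@H:5]1C#N`, follow the reaction along its computed path and say where the transition state lies, how high the barrier is, and in what order the two new bonds close.

Two bonds have to be made. C2-C5 forms between the carbon end of the nitrile oxide and the alkene carbon that bears the cyano group. O4-C1 forms between the oxide oxygen and the alkene carbon that bears the dimethylamino group. No bond is broken outright. C2-N8 drops to a double bond, and C5-C1 drops to a single bond.

The reactants are `[O-:4][N+:8]#[C:2]C1CC1`, in which C2 carries a cyclopropyl group and the chain from C2 through N8 to O4 holds a formal positive charge on N8 and a formal negative charge on O4, and `CN(C)/[CH:1]=[CH:5]/C#N`, an alkene drawn trans with one substituent on each carbon. The product `CN(C)[C@@H:1]1[O:4][N:8]=[C:2](C2CC2)[C@H:5]1C#N` contains a new ring of five members made up of C1, O4, N8, C2 and C5. The cyclopropyl ring stays untouched on C2. At the transition state the reacting atoms likewise form a ring of five atoms.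

Three things are open. Where on the path does the energy reach its top? How high is that top? Do the two new bonds close side by side, or one after the other?

Two conventions are needed to read the path. On bonding, the bond orders are of Wiberg's kind, in the IAO basis. On energy, energies are given in electronic energy at B3LYP-D3(BJ)/def2-SVP in the gas phase, unless something else is named, and a barrier is counted from the complex of the two partners.

The place to look at on the reactant side of the top is the pair of gaps across which the two partners face each other, carbon to carbon and oxygen to carbon. In the calculation, 25% into the stretch of the path in which the bonds change, the electronic energy at B3LYP-D3(BJ)/def2-SVP in the gas phase stands at 18.5 kcal/mol above the complex of the two partners; C2-C5 is 2.19 Å long (bond order 0.27), O4-C1 is 2.45 Å long (0.15).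

Where is the saddle point itself? The optimised path shows that the transition state lies at 28% of the stretch of the path in which the bonds change. By the same measure, judged by how far the bond changes have come, the transition state is early.

How high is it? The climb comes out as an 18.6 kcal/mol barrier in electronic energy above the complex of the two partners at B3LYP-D3(BJ)/def2-SVP in the gas phase. A single-point energy on the same geometry yields a 19.7 kcal/mol barrier in electronic energy above the complex of the two partners at ωB97M-V/def2-TZVP//B3LYP-D3(BJ)/def2-SVP in the gas phase.

Beyond the top the thing to watch is the same pair of contacts, now at the product end of the stretch, where the ring is closing and each contact can be held against an ordinary single bond. There, 96% into the stretch of the path in which the bonds change, the electronic energy at B3LYP-D3(BJ)/def2-SVP in the gas phase stands at 13.9 kcal/mol below the complex of the two partners; C2-C5 is 1.54 Å long (bond order 0.93), O4-C1 is 1.62 Å long (0.75).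

What remains is the sequence of the two closures. The computed bond orders settle it: along the path O4-C1 lags behind C2-C5.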